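Put your eye on the bond that joins a carbonyl carbon to a ring nitrogen. You meet it in `c1nc(C)nn1-c1c2[nH]c[c:6](c2c(cn1)OC)[C:1]([C:5]([N:4]1[CH2:3]C([CH2:7]1)CCC(c1ccccc1)=O)=[O:2])=O`, case A, as C5-N4, and in `N(C(C)=O)[C@@H:9]([C@H]1C[C@H](C[C@@H]1N=C(N)N)C(=O)O)[C:11]([N:13]1[CH2:8]CC(C[CH2:12]1)C)=[O:10]`, case B, as C11-N13. What kind of step are you watching? The step, each time, is a turn about the carbon-nitrogen bond in a tertiary amide. Start with what the drawings share: each carbonyl carbon holds an oxygen, and each nitrogen holds a pair of ring methylene carbons, C3 and C7 at N4, C8 and C12 at N13. Now see where they part. N4 sits in an azetidine ring whose far carbon bears a chain ending in a phenyl ketone, while N13 sits in a piperidine ring with a methyl group opposite the nitrogen. C5 is bonded to C1, a ketone carbonyl carbon, and C1-C6 leads into a fused pair of aromatic rings. C11 is instead bonded to C9, which carries an acetylamino group and a cyclopentane ring with a carboxylic acid and a guanidine group.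

Where do the values come from? The source of the energies and structures is OrbMol v2 (a neural network potential). Take case A first. C7 and C3 of case A trade places: C7 is on the side of O2 in the starting form, C3 in the final form. C7 and C3 of case A are alike in the drawing, so any gap between the ends comes from the shape of the rest. The zero is the starting minimum, with gas-phase electronic energy. The computation finds a 20.3 kcal/mol barrier for case A. One starting conformer of each molecule was followed. The step of case A ends 4.6 kcal/mol above its start, which leaves a barrier of 15.7 kcal/mol for the way back of case A.

What happens at the axis? C5-N4 of case A goes from 1.34 Å in the starting form to 1.42 Å at the top of the barrier and to 1.33 Å in the final form. The total of the bond angles around N4 of case A is 351° in the starting form, about 320° at the top of the barrier and 360° in the final form. At the top of the barrier C7 and C3 of case A straddle the carbonyl plane and lean toward O2. The torsion O2-C5-N4-C3 of case A reads 57° at the top of the barrier, against about 160° in the starting form and about 5° in the final form, and the torsion angle O2-C5-N4-C7 of case A goes from about 20° in the starting form to -45° at the top of the barrier and to about 175° in the final form. Does the neighbouring ketone stay still? A turn about C1-C5 of case A comes with the motion: the tilt about C1-C5, counted from flat, of case A is about 85° in the starting form, about 50° at the top of the barrier and about 40° in the final form.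

Now turn to case B. The side of O10 of case B is held by C8 in the starting form and by C12 in the final form. The climb here comes to a barrier of 15.2 kcal/mol for case B, and the second minimum of case B sits 5.6 kcal/mol above the first. C11-N13 of case B reads 1.44 Å at the top of the barrier, against 1.36 Å in the starting form and 1.36 Å in the final form. The group joined through C9-C11 of case B turns as well. The potential aims to copy ωB97M-V with def2-TZVPD.

Now set the two climbs side by side. Case A has the higher barrier, 5.1 kcal/mol above that of case B. What does that gap tell you about the bond itself? These are different molecules, so a gap in barrier need not come from the axis alone. And how far did the search go? Each molecule has a single located transition state here, and more may exist.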